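Begin at the reactant end of the path, before any bond has started to change. Here is the whole reaction as drawn: `CC(=O)c1ccc(/[CH:7]=[S+:4]/[O-:8])cc1.CC(=O)[C:5]#[CH:2]>>CC(=O)c1ccc([C@@H:7]2[S:4][O:8][C:5](C(C)=O)=[CH:2]2)cc1`. As drawn, from left to right, this step is a 1,3-dipolar cycloaddition of a sulfine (a thiocarbonyl oxide) to an alkyne.

What do you have in front of you? Take the sulfine `CC(=O)c1ccc(/[CH:7]=[S+:4]/[O-:8])cc1` to start with. Look at its chain of three atoms: C7 is double-bonded to S4, and S4 is bonded to O8. The drawing puts a formal positive charge on S4 and a formal negative charge on O8. What sits on C7? One hydrogen and a benzene ring, and that ring carries an acetyl group at the position para to C7. S4 and O8 bear nothing beyond the atoms of the chain.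

Now the alkyne `[CH:2]#[C:5]C(C)=O`. Its triple bond joins C5 and C2. What does each end carry? C5 bears an acetyl group, with the carbonyl carbon attached directly to it, and C2 is the terminal carbon with its one hydrogen. You therefore have two acetyl groups in the step: one on the benzene ring attached to C7, and one directly on C5.

Which atoms meet? Follow the labels into the product `CC(=O)[C:5]1=[CH:2][C@H:7](c2ccc(C(C)=O)cc2)[S:4][O:8]1`. Two new bonds form. C7-C2 joins the carbon of the sulfine to the terminal carbon of the alkyne, and O8-C5 joins the oxygen of the sulfine to the alkyne carbon that bears the acetyl group. What becomes of the multiple bonds? C7-S4 drops to a single bond. C2-C5 is triple in the alkyne and double in the product. The formal charges on S4 and O8 are gone from the product, and as drawn no bond breaks: S4 stays bonded to both C7 and O8.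

Count round the product: C7, S4, O8, C5, C2 and back to C7, a five-membered ring. C7 now carries four different groups, namely the hydrogen, the benzene ring with its acetyl group, S4 and C2, and the drawing gives it one configuration. C5 keeps its acetyl group, and C2 keeps its hydrogen. At the saddle point these five reacting atoms form a ring of five atoms.

A bond's progress is the share made of its change in Wiberg bond order from end to end of the path; the energies, electronic, in the gas phase, at B3LYP-D3(BJ)/def2-SVP, count from the complex of the two partners. This step's barrier is 15.1 kcal/mol and its reaction energy -57.0 kcal/mol. At the saddle point C7-C2 measures 2.08 Å (bond order 0.41) and O8-C5 measures 2.30 Å (bond order 0.23). The 405 steps of its class, computed alike, have a median of 30% for how far the two forming bonds have come at the saddle point, and eight of ten lie between 28% and 31%; here it is 31% on the mean: this step lies at the upper edge of that span, within a point of its end. Of these steps the half with a reaction energy of -57.5 kcal/mol or under has its saddle points at a median of 29%, the other half at 30%: within a point of each other: in this class the two halves do not part; this step is of the less downhill half. Beside two other classes computed alike, from the most downhill on, each with its median reaction energy and the median of how far the bonds have come at its saddle points: this step's own class, 405 steps: -57.5 kcal/mol, 30%; 45 steps of the kind a 1,3-dipolar cycloaddition of an azimine to an alkene: -26.9 kcal/mol, 39%; 382 steps of the kind an azide-tetrazole ring closure: +0.9 kcal/mol, 36%. On a next step of this step's class allow for 2 points to either side of the class's median: eight of ten or more of its steps lie within that. Oxidised sulfur needs a larger basis than def2-SVP. On the same geometries the more reliable ωB97M-V/def2-TZVP gives this step a barrier of 21.9 kcal/mol and a reaction energy of -49.4 kcal/mol. At ωB97M-V/def2-TZVP the median reaction energy for this step's class would be about -50 kcal/mol in place of -57.5 kcal/mol. At ωB97M-V/def2-TZVP the median reaction energy for the azide-tetrazole ring closure would be about -5 kcal/mol in place of +0.9 kcal/mol, so over half of the steps counted for it are downhill, not uphill.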